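`CS(=O)(=O)[N:2]=[S@@:6](C)[CH2:8][CH:5]=[CH2:9]`

What actually changes in this sulfur compound when it rearranges, and between which atoms?

Begin with the groups on the reacting atoms: S6 carries a methyl group and is doubly bound to N2, and N2 carries a methanesulfonyl group, as drawn in `CS(=O)(=O)[N:2]=[S@@:6](C)[CH2:8][CH:5]=[CH2:9]>>CS(=O)(=O)[N:2]([CH2:9][CH:5]=[CH2:8])[S:6]C`. The step drawn here, read from left to right, is a [2,3] rearrangement of an allyl sulfilimine to an N-allyl sulfenamide.

Take the reactant, `[CH2:9]=[CH:5][CH2:8][S@:6](C)=[N:2]S(C)(=O)=O`, a little more slowly. The third substituent on S6 is an allyl chain, attached through the methylene carbon C8. Next along the chain comes C5, which bears one hydrogen, and the chain ends at the methylene carbon C9, doubly bound to C5.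

Now for the bonds. C8-S6 breaks and C9-N2 forms. Along the chain, C9-C5 drops to a single bond and C5-C8 rises to a double bond, with C8 as the new terminal carbon.

In the product, `[CH2:8]=[CH:5][CH2:9][N:2]([S:6]C)S(C)(=O)=O`, N2 carries three substituents: the methanesulfonyl group, S6 and C9. S6, a stereocentre as drawn in the reactant, has two neighbours in the product, and its link to nitrogen is drawn as a single bond.

The barriers told here are electronic energies, all at B3LYP-D3(BJ)/def2-SVP; as its zero a barrier has the reactant at its lowest located minimum; a solvent model enters by single points alone, on the geometries optimised in the gas phase. This step has a barrier of 17.5 kcal/mol in a conductor-like polarizable continuum model of acetonitrile and one of 16.8 kcal/mol in the SMD (solvation model based on density) continuum model of acetonitrile, a shift of -0.7 kcal/mol with the change of model. Across the 43 steps counted in this class, this change of model moves the barrier by -0.7 kcal/mol in the median; -0.8 kcal/mol to -0.4 kcal/mol covers eight of ten steps; this step, itself counted, lies within that span. With a further step of the class in view, its barrier in the conductor-like model of acetonitrile less 0.7 kcal/mol stands for the one in the SMD model of acetonitrile, plus or minus 0.3 kcal/mol, the farthest that the span runs from its median; that margin is on the change of model alone. Put to this step, the rule gives 17.5 kcal/mol less 0.7 kcal/mol, or 16.8 kcal/mol: to the tenth the barrier computed in the SMD model of acetonitrile; with nothing taken off the gap would be 0.7 kcal/mol. On the same geometries the more reliable ωB97M-V/def2-TZVP puts this step's gas-phase barrier 10.5 kcal/mol higher than B3LYP-D3(BJ)/def2-SVP does.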